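The 4-methylphenyl member: `Cc1ccc([CH:9]2[CH2:7][C:1](=O)[CH2:6]2)cc1>>Cc1ccc([CH:9]=[CH2:6])cc1.O=[C:1]=[CH2:7]`

The chloro member: `O=[C:1]1[CH2:7][CH:9](Cl)[CH2:6]1>>O=[C:1]=[CH2:7].Cl[CH:9]=[CH2:6]`

The pair shown is made of two reactions of a single class: from left to right as drawn, a [2+2] cycloreversion of a cyclobutanone to a ketene and an alkene each time.

One group separates the two reactions: C9 carries a 4-methylphenyl group in the 4-methylphenyl member and a chlorine atom in the chloro member. On the left-hand side of each reaction stands one molecule with a four-membered ring. That ring runs from C1 through C7, C9 and C6 back to C1, with the ketone oxygen on C1 and with C9 opposite C1. On the right-hand side stand two molecules: the ketene, which holds C1 and C7 and is the same in both members, and an alkene, which holds C6 and C9. In both reactions the C7-C9 and C6-C1 bonds of the ring are gone on the right-hand side. The right-hand side has two double bonds that the left-hand side lacks: C7-C1 in the ketene and C9-C6 in the alkene, both single bonds in the ring. The changed group sits directly on C9, an atom whose bonds change, on both sides: on a ring carbon at the left, on a carbon of the alkene double bond at the right. In the chloro member the chlorine atom itself is bonded to C9. In the 4-methylphenyl member a carbon of the benzene ring is bonded to C9, and the methyl group stands para to that attachment.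

For both members the reaction energy is taken between the separate, relaxed molecules of the two sides, right-hand side less left-hand side; two reaction energies within 1.0 kcal/mol of each other are too close to call; otherwise the more negative one is named as the lower; the level B3LYP-D3(BJ)/def2-SVP and the gas phase are common to the four reaction energies; the same structures, optimised at B3LYP-D3(BJ)/def2-SVP, are used for both kinds of energy, and the harmonic frequencies come from that level; free energy is meant at 298.15 K, with each molecule as an ideal gas at 1 atm; one molecule ends as two in both reactions: translation and rotation are gained at the cost of vibration, a gain of entropy that the free energy counts and the electronic energy does not.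

In electronic energy the reaction energy of the 4-methylphenyl member is 23.7 kcal/mol and that of the chloro member 27.1 kcal/mol; the two differ by 3.4 kcal/mol, with the 4-methylphenyl member the lower.

In free energy, 8.0 kcal/mol is computed as the reaction energy of the 4-methylphenyl member, 10.9 kcal/mol as that of the chloro member; the difference comes to 2.9 kcal/mol, and the lower value belongs to the 4-methylphenyl member.

On paper, the chloro member's reaction forwards and the 4-methylphenyl member's backwards add up to an exchange, whose energy is the chloro member's reaction energy less the 4-methylphenyl member's.

As the kind of energy changes, the 4-methylphenyl member's reaction energy shifts by -15.7 kcal/mol, the chloro member's by -16.2 kcal/mol; the difference between the two changes by 0.5 kcal/mol, from +3.4 kcal/mol to +2.9 kcal/mol.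

Within the class (49 counted pairs from 48 reactions), this change of the kind of energy shifts a reaction energy by 16.2 kcal/mol and the difference within a pair by 0.4 kcal/mol, median sizes; in eight pairs out of ten the difference changes by at most 0.7 kcal/mol; for the 38 pairs that can be ranked in electronic energy, the ranking in free energy is the same in 38, reversed in none and too close to call in none; this pair is part of that count.

On a further pair from this class, the difference in electronic energy is kept as the estimate in free energy, with 0.7 kcal/mol either way covering eight cases out of ten; the ranking is kept in 38 of 38 ranked pairs; single reaction energies are shifted at least twice as much, 16.2 kcal/mol against 0.4 kcal/mol in the median; agreement between the two settings is counted; the accuracy of the harmonic treatment is a separate matter.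

Carried over unchanged, this pair's difference would be off by 0.5 kcal/mol, within the 0.7 kcal/mol allowed; the ranking is the same both times: the 4-methylphenyl member lies lower in electronic energy and in free energy.

How often such an estimate holds was counted on some computed cases of the class; for further cases it may hold less often.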